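Look at the two drawings before you think about energies. On one side stands the nitrile oxide `CC(C)[C:6]#[N+:7][O-:2]`, in which C6 carries an isopropyl group and N7 carries O2. On the other side stands an alkene, and it comes in two versions: `C/[CH:1]=[CH:4]/C=O` in the formyl member and `C/[CH:1]=[CH:4]/Br` in the bromo member. Which atoms meet? C6 bonds to C4, and O2 bonds to C1, and a ring of five atoms closes through C6, N7, O2, C1 and C4. C1 carries the methyl group in both members. C4 carries the group we change. What have you changed, then? One group, sitting directly on an atom that gains a bond, and that atom becomes the neighbour of C6 with its isopropyl group.

What should that do to the barrier? The forecaster reasoned that a formyl group conjugated with the double bond would pull the alkene's empty orbital down. The forecaster thought that bromine would do little to that orbital. The forecaster expected the formyl member to have the lower barrier, and it also guessed a value for the gap.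

Unless something else is named, an energy here is an electronic energy at ωB97M-V/def2-TZVP on geometries from B3LYP-D3(BJ)/def2-SVP in the gas phase, and a barrier is counted from the separated molecules. As to the order of the two members, the blind forecast that the formyl member would have the lower barrier holds: the barrier in electronic energy above the separated molecules at ωB97M-V/def2-TZVP//B3LYP-D3(BJ)/def2-SVP in the gas phase for the bromo member, 13.3 kcal/mol, is higher than that for the formyl member, 8.8 kcal/mol. The blind forecast of 3.5 kcal/mol for the gap by which the formyl member would lie below the other, both barriers taken in electronic energy above the separated molecules at ωB97M-V/def2-TZVP//B3LYP-D3(BJ)/def2-SVP in the gas phase, came out 1.0 kcal/mol too small, which counts as a hit. Going from the formyl member to the bromo member, the barrier in electronic energy above the separated molecules at ωB97M-V/def2-TZVP//B3LYP-D3(BJ)/def2-SVP in the gas phase of the bromo member lies 4.5 kcal/mol above that of the formyl member.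

Now open up the two transition states. Bond orders are Wiberg bond orders in the IAO basis, at B3LYP-D3(BJ)/def2-SVP. Which bond do you ask about? Start at C4, the carbon that bears the changed group, and that means C6-C4. The two members are about the same in the mean share of their change in bond order that the two forming bonds have made and the share of its change in bond order that C6-C4 has made, all at the transition state.

Then comes the other new bond, O2-C1, on the carbon with the methyl group. In the calculation, O2-C1 stands at 30% of its change in bond order at the transition state of the formyl member, and O2-C1 stands at 25% of its change in bond order at the transition state of the bromo member. Inside the formyl member, how do the two new bonds stand against each other? At the transition state of the formyl member, O2-C1 and C6-C4 are about equally far along.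

How evenly do the bonds change in each member? The synchronicity at the transition state of the bromo member, 0.91, is smaller than that at the transition state of the formyl member, 0.97. And where on the path do the two saddle points lie? The transition state is early in both members.

Where does the step end? The formyl member closes to `CC(C)C1=NO[C@@H](C)[C@@H]1C=O` and the bromo member to `CC(C)C1=NO[C@@H](C)[C@@H]1Br`. Between the two sides of the reaction, the reaction energy in electronic energy between the separate, relaxed molecules of the two sides at ωB97M-V/def2-TZVP//B3LYP-D3(BJ)/def2-SVP in the gas phase for the formyl member, -44.9 kcal/mol, is higher than that for the bromo member, -50.9 kcal/mol.

One last look at the barriers, for you to set beside the gap above: the barrier in electronic energy above the separated molecules at B3LYP-D3(BJ)/def2-SVP in the gas phase for the formyl member, 4.6 kcal/mol, is lower than that for the bromo member, 8.7 kcal/mol.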